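`C/[CH:9]=[CH:2]/CCC/[CH:4]=[C:3](\Cl)[CH:7]=[CH2:8]`

In the open-chain reactant, C3 bears a chlorine atom and sits next to C4, the carbon that carries the tether. C8 is a terminal methylene carbon, and C9 bears a methyl group. Three methylene groups link C4 to C2. Double bonds join C8 to C7, C3 to C4 and C9 to C2, and C7 stands between C8 and C3 within a four-carbon diene. The step as drawn is `C/[CH:9]=[CH:2]/CCC/[CH:4]=[C:3](\Cl)[CH:7]=[CH2:8]>>C[C@@H:9]1[CH2:8][CH:7]=[C:3](Cl)[C@H:4]2CCC[C@H:2]21`. The step drawn here, read from left to right, is an intramolecular Diels-Alder reaction. Comparing the two sides, C8-C9 and C4-C2 are new bonds. In the same step C7-C3 rises to a double bond, while C8-C7, C3-C4 and C9-C2 each drop to a single bond. The product holds a six-membered ring and a five-membered ring that share one bond.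

From these structures the forecaster reasoned that both new bonds would develop in a single event with no intermediate. The tether should hold C4 and C2 close, so C4-C2 should change before C8-C9. C9 should be the slower partner, since the methyl-bearing carbon would lie farther from the tether. The forecaster judged the alkene unactivated and the chlorine a weak influence, and it expected a barrier with no help from either group. The tether should help the closure, and the fused rings should cost some energy. The forecaster pictured a central transition state with both bonds partly formed.

For the path itself, unless the sentence names something else, read every energy as electronic energy at B3LYP-D3(BJ)/def2-SVP in the gas phase and every barrier as measured from the minimum at the reactant end of the path, and the bond orders are of Wiberg's kind, in the IAO basis. Start with the gaps C8-C9 and C4-C2: once 1% of the stretch of the path in which the bonds change lies behind, the electronic energy at B3LYP-D3(BJ)/def2-SVP in the gas phase has come to 13.1 kcal/mol above the minimum at the reactant end of the path; C8-C9 measures 2.75 Å (bond order 0.05), C4-C2 measures 2.64 Å (0.05). Where does the transition state lie? 45% of the stretch of the path in which the bonds change lies before the transition state. How high is that saddle point? The calculation gives a 27.6 kcal/mol barrier in electronic energy above the minimum at the reactant end of the path at ωB97M-V/def2-TZVP//B3LYP-D3(BJ)/def2-SVP in the gas phase, alongside a 23.5 kcal/mol barrier in electronic energy above the minimum at the reactant end of the path at B3LYP-D3(BJ)/def2-SVP in the gas phase. The blind forecast of 28.0 kcal/mol for the barrier in electronic energy above the minimum at the reactant end of the path at B3LYP-D3(BJ)/def2-SVP in the gas phase lies 4.5 kcal/mol over the calculated value. How far have the forming bonds come there? The blind forecast that the transition state would be central does not hold: early or late is judged here by the bond orders: on average the two forming bonds have come 35% of their way at the transition state (early under 40%, late over 60%), which makes it early; the place on the way, in per cent of the stretch, is a second measure. C8-C9 and C4-C2 are about equally far along at the transition state. Do C8-C9 and C4-C2 change together or one after the other? The blind forecast that C4-C2 would change before C8-C9 along the path stays open: the calculation does not settle it. C8-C9 reaches half of its change at 53% of the stretch of the path in which the bonds change, and C4-C2 reaches half of its change at 54% of that stretch. And the course of the path overall? The blind forecast that the path would run in one stage holds: the path runs in one stage. Return to C8-C9 and C4-C2: once 73% of the stretch of the path in which the bonds change lies behind, the electronic energy at B3LYP-D3(BJ)/def2-SVP in the gas phase has come to 8.4 kcal/mol above the minimum at the reactant end of the path; C8-C9 measures 1.92 Å (bond order 0.79), C4-C2 measures 1.96 Å (0.74). The point at 73% of that stretch is not the path's end: its energy stands 43.6 kcal/mol above the minimum at the product end of the path. The step has a -35.2 kcal/mol reaction energy in electronic energy between the minima at the two ends of the path at B3LYP-D3(BJ)/def2-SVP in the gas phase.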